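Notes to self on the carbon dioxide loss from `CO[C:5]1=[CH:4][CH2:3][C:6](=O)[O:8][CH2:9]1`. On seeing the structures, the forecaster pictured a cycloreversion in which the ring would open across two bonds in a single pericyclic event. The forecaster reasoned that only six electrons would move around a six-membered cycle.

What the drawing says, before any numbers. The reactant is a six-membered ring, an unsaturated lactone with a methoxy group on C5. The labelled reaction is `CO[C:5]1=[CH:4][CH2:3][C:6](=O)[O:8][CH2:9]1>>CO[C:5]([CH:4]=[CH2:3])=[CH2:9].O=[C:6]=[O:8]`. C3-C6 breaks and C9-O8 breaks. C3-C4 rises to a double bond, C5-C9 rises to a double bond, C6-O8 rises to a double bond, and C4-C5 drops to a single bond. That leaves the diene `[CH2:3]=[CH:4][C:5](=[CH2:9])OC`, with C3 and C9 as its methylene ends, and C6 and O8 go off in `O=C=O`.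

Now the rest of the forecast. For the barrier, the forecaster argued that two sigma bonds would have to be loosened while the new pi bonds were still unfinished. It reasoned that the gain in entropy would come only once the top had been passed, so it expected a thermally demanding step. For the two lengths, the forecaster thought the methoxy group would decide which bond runs on. It reasoned that partial heterolysis of C9-O8 would put positive character on C9, and, mistakenly, that this would be relayed through C5 to the methoxy oxygen (C5 is the middle carbon of that allyl unit, so such a charge would spread to C4 instead). The forecaster assumed that C3-C6 would get no such help, since C3 was thought to be the remote end of the allyl unit (also a mistake, as it is positive character on C3 that could reach the methoxy oxygen, through C4 and C5). It therefore expected C9-O8 to be the more stretched of the two at the top and C3-C6 to stay at a shorter separation. For the position, the forecaster judged that the pi system would be only partly rebuilt and that both bonds would still be short of broken, so it guessed a central transition state.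

On to the calculation, geometry first. The ring starts with C3-C6 at 1.52 Å at the reactant end of the path and C9-O8 at 1.42 Å. The optimised saddle point has a single imaginary frequency of 567i cm-1, and the path has a single stage. In that structure I find C3-C6 at 1.73 Å at the transition state. The forecast of 2.15 Å for C3-C6 is 0.42 Å longer than the calculated value. The carbon-oxygen side comes next, with C9-O8 at 2.16 Å. For this length, the forecast of 2.30 Å for C9-O8 is 0.14 Å longer than the calculated value and counts as a hit.

How far has each bond changed? A convention to keep in mind: charges are IAO charges and bond orders are Wiberg bond orders in the IAO basis, at B3LYP-D3(BJ)/def2-SVP. The two breaking bonds appear as C3-C6 with a bond order of 0.66 at the transition state and C9-O8 with a bond order of 0.31. In terms of progress, C3-C6 has covered 32% of the way to its product bond order, and C9-O8 has covered 67% of the way to its product bond order. The bonds of the growing diene stand at C3-C4 with a bond order of 1.27, C5-C9 with a bond order of 1.40 and C4-C5 with a bond order of 1.38. On the carbon dioxide side there is O8-C6 with a bond order of 1.48. As for the sequence, along the path C9-O8 changes before C3-C6. The motion at the top is shared out a little differently: C3-C6 makes up 54% of the stretching of the two breaking bonds in the imaginary mode. Charges, always paired with the starting value: O8 carries a charge of -0.33 e on O8 at the reactant end of the path and a charge of -0.43 e on O8 at the transition state. C9 has a charge of -0.07 e on C9 at the reactant end of the path and a charge of -0.16 e on C9 at the transition state. On these charges, the forecaster's guess that C9 would gain positive character does not hold. Averaging the progress, on average the two breaking bonds stand at 50% of their change in bond order. The blind forecast that the transition state would be central holds: the transition state is central.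

Energies, finally. Convention for all of them: the level is B3LYP-D3(BJ)/def2-TZVP//B3LYP-D3(BJ)/def2-SVP in the gas phase and the energies are given in free energy (low modes after Grimme, 1 atm), unless something else is named; a barrier is counted from the reactant at its lowest located minimum. The step as a whole has a reaction energy of -20.0 kcal/mol in free energy (low modes after Grimme, 1 atm) between the separate, relaxed molecules of the two sides at B3LYP-D3(BJ)/def2-TZVP//B3LYP-D3(BJ)/def2-SVP in the gas phase. For the medium, going from the gas phase to the SMD (solvation model based on density) continuum model of toluene at B3LYP-D3(BJ)/def2-SVP, in electronic energy, lowers the barrier, counted from the reactant at its lowest located minimum, by 1.2 kcal/mol. In the other solvent model I noted, going from the gas phase to the SMD (solvation model based on density) continuum model of acetonitrile at B3LYP-D3(BJ)/def2-SVP, in electronic energy, lowers the barrier, counted from the reactant at its lowest located minimum, by 3.0 kcal/mol. The choice of functional is worth writing down too, and one other method yields a barrier of 48.2 kcal/mol in free energy (low modes after Grimme, 1 atm) above the reactant at its lowest located minimum at ωB97M-V/def2-TZVP//B3LYP-D3(BJ)/def2-SVP in the gas phase. The number to remember for this ring opening is a barrier of 39.0 kcal/mol in free energy (low modes after Grimme, 1 atm) above the reactant at its lowest located minimum at B3LYP-D3(BJ)/def2-TZVP//B3LYP-D3(BJ)/def2-SVP in the gas phase. Against that value, the blind forecast of 38.0 kcal/mol for the barrier in free energy (low modes after Grimme, 1 atm) above the reactant at its lowest located minimum at B3LYP-D3(BJ)/def2-TZVP//B3LYP-D3(BJ)/def2-SVP in the gas phase lies 1.0 kcal/mol under the calculated value and counts as a hit.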